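Start with the drawn structures. In `CC(C)[C:8]#[N+:7][O-:4]` the isopropyl group sits on C8. C8 is bonded to N7, and N7 carries O4; the nitrogen has the formal positive charge and the oxygen the formal negative one. In `[CH2:3]=[C:2](C)[N+](=O)[O-]` C2 bears a methyl group and a nitro group. C3, at the other end of the double bond, is a plain methylene end. Each partner therefore has two ends to offer: a carbon and an oxygen on one side, a substituted carbon and a methylene carbon on the other. That gives two ways to join them.

In the path with the substituted carbon at carbon, `CC(C)[C:8]#[N+:7][O-:4].C[C:2]([N+](=O)[O-])=[CH2:3]>>CC(C)[C:8]1=[N:7][O:4][CH2:3][C@@:2]1(C)[N+](=O)[O-]`, C8-C2 forms and O4-C3 forms. Here C2, with its methyl and nitro groups, ends up joined to C8, the atom carrying the isopropyl group. In the path with the substituted carbon at oxygen, `CC(C)[C:8]#[N+:7][O-:4].C[C:2]([N+](=O)[O-])=[CH2:3]>>CC(C)[C:8]1=[N:7][O:4][C@:2](C)([N+](=O)[O-])[CH2:3]1`, C8-C3 forms and O4-C2 forms. Here C2 ends up joined to the ring oxygen, and the methylene carbon sits beside C8. Either way the product ring has five atoms, C2-C3 drops to a single bond, and C8-N7 drops from a triple to a double bond.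

The forecaster reasoned that bonding C8 to C2 would bring the isopropyl group into close contact with the methyl and nitro groups. It thought that the slender oxygen end would cost far less next to C2. The forecaster argued that C3 would be the best acceptor for the incoming carbon end, because the nitro group should polarize the alkene. The carbon terminus was mistaken for the more nucleophilic end of the dipole, which in a nitrile oxide is the oxygen, and the forecaster reasoned that this supposed polarity would reinforce the first argument. The forecaster expected that the path with the substituted carbon at oxygen would have the lower barrier.

Barriers are counted from the separated molecules; unless something else is named they are given in electronic energy, in the gas phase, at ωB97M-V/def2-TZVP//B3LYP-D3(BJ)/def2-SVP. The blind forecast that the substituted carbon at oxygen path would have the lower barrier does not hold: the barrier in electronic energy above the separated molecules at ωB97M-V/def2-TZVP//B3LYP-D3(BJ)/def2-SVP in the gas phase on the substituted carbon at oxygen path, 10.0 kcal/mol, and that on the substituted carbon at carbon path, 10.4 kcal/mol, are about the same.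

Now the saddle points themselves. By bond order is meant the Wiberg bond order in the IAO basis, by charge the IAO charge, at B3LYP-D3(BJ)/def2-SVP. The reacting atoms form a ring of five atoms on both paths, running C8, N7, O4, C3, C2 in one and C8, N7, O4, C2, C3 in the other. How far have the two new bonds come at that point? The two forming bonds have made 31% of their change in bond order on average at the transition state of the substituted carbon at carbon path. Same question for the other orientation: the two forming bonds have made 26% of their change in bond order on average at the transition state of the substituted carbon at oxygen path. In the calculation, the transition state is early in both paths.

How evenly do the two new bonds share that change? The synchronicity at the transition state of the substituted carbon at carbon path, 0.91, is larger than that at the transition state of the substituted carbon at oxygen path, 0.72.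

Back to the barriers, side by side: the barrier in electronic energy above the separated molecules at ωB97M-V/def2-TZVP//B3LYP-D3(BJ)/def2-SVP in the gas phase of the substituted carbon at carbon path and that of the substituted carbon at oxygen path lie 0.4 kcal/mol apart, which counts as about the same. The substituted carbon at oxygen path and the substituted carbon at carbon path lie too close to name a winner.

Next, the computed charges, starting with the atoms of the dipole. The two paths are about the same in the charge on C8 and the charge on O4, all at the transition state. That leaves the two alkene carbons to note down. One orientation has C2 with a charge of 0.01 e at the transition state of the substituted carbon at carbon path and C3 with a charge of -0.21 e. Beside these stand C3 with a charge of -0.29 e at the transition state of the substituted carbon at oxygen path and C2 with a charge of 0.08 e.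

Then the closed rings, each with C2 in its own place. The reaction energy in electronic energy between the separate, relaxed molecules of the two sides at ωB97M-V/def2-TZVP//B3LYP-D3(BJ)/def2-SVP in the gas phase on the substituted carbon at carbon path, -45.6 kcal/mol, is higher than that on the substituted carbon at oxygen path, -52.5 kcal/mol.

One more look at the two barriers, this time from the method that supplied the geometries: the barrier in electronic energy above the separated molecules at B3LYP-D3(BJ)/def2-SVP in the gas phase on the substituted carbon at oxygen path, 4.9 kcal/mol, and that on the substituted carbon at carbon path, 5.4 kcal/mol, are about the same.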